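Begin with the groups at the reacting atoms of the reactant, `C/[N:3]=[C:7](C)/[CH:6]=[C:8](/C)[O:5][C:1](=O)c1cccnc1`. Take it slowly, as you would at the board. What do you find on N3? You find a methyl group and a double bond to C7, which carries a methyl group of its own. C7 is joined to C6, a carbon with one hydrogen, and C6 is double-bonded to C8. C8 bears a third methyl group and O5. And what stands on O5? The acyl carbon C1, which bears a carbonyl oxygen and a pyridine ring; you are looking at an ester of the enol oxygen O5. Now set the product beside it: `C[N:3](/[C:7](C)=[CH:6]\[C:8](C)=[O:5])[C:1](=O)c1cccnc1`. As drawn, from left to right, this step is a 1,5-shift of an acyl group from oxygen to nitrogen.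

Count along the chain from O5 to N3 and you pass C8, C6 and C7. Which bonds change, and between which atoms? N3-C1 forms and O5-C1 breaks. Along the chain, N3-C7 drops to a single bond, C7-C6 rises to a double bond, C6-C8 drops to a single bond, and C8-O5 rises to a double bond. What is new in the product? N3 is now an amide nitrogen bearing C1, and O5 is now the ketone oxygen on C8.

The geometries come from B3LYP-D3(BJ)/def2-SVP; the barriers, electronic energies in the gas phase, count from the reactant at its lowest located minimum. 7.4 kcal/mol at M06-2X/def2-TZVP, 6.7 kcal/mol at ωB97M-V/def2-TZVP: this step's barrier moves by -0.7 kcal/mol between the two. Among the 146 steps of its class computed alike the median move is -0.9 kcal/mol; between -1.8 kcal/mol and -0.5 kcal/mol lie eight of ten: this step lies inside that span. Add the class's median to a barrier at M06-2X/def2-TZVP: in eight of ten or more of these steps the sum lay within 0.9 kcal/mol of the barrier at ωB97M-V/def2-TZVP; on a next step of the class allow for as much. If nothing is added, this step's barrier at M06-2X/def2-TZVP is 0.7 kcal/mol off the one at ωB97M-V/def2-TZVP; adding the median gives 6.5 kcal/mol and leaves 0.2 kcal/mol: within the allowance. The 146 steps counted include this step.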